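A: Start from the drawing. The reactant `C[C:5]1=[N:1]C[CH2:2][CH:9]=[N:3]1` is a six-membered ring. C5 carries a methyl group and sits between the two nitrogens, N1 and N3. N1 is tied through a methylene group to C2, and C2 bears H2 and is the neighbour of C9.

B: And C9 is doubly bonded to N3. What does the product ask for?

A: The product `C[C:5]1=[N:3][CH2:9][CH:2]2C[N:1]12` has the former H2 on C9 and a three-membered ring made of N1, C2 and the methylene carbon. So C2-H2 breaks, C9-H2 forms and C2-N1 forms.

B: The double bonds are redrawn too?

A: Yes. C5-N1 drops to a single bond, C5-N3 rises to a double bond, and C9-N3 drops to a single bond. N1 ends with three single bonds, shared between the two rings of the product.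

B: What does the saddle point look like?

A: At the transition state the reacting atoms form a ring of six atoms. The geometries, the saddle point's and those of the two minima, were optimised at B3LYP-D3(BJ)/def2-SVP; every other level is a single point on them.

B: Then the open questions. How high is the climb for a hydrogen shift that goes along with closing a small ring? And how does that number differ once the level is changed on these geometries?

A: A convention before any energy: unless something else is named, an energy here is an electronic energy at B3LYP-D3(BJ)/def2-SVP in the gas phase, and a barrier is counted from the minimum at the reactant end of the path.

B: Shifts before totals, please. Begin with the same level minus its dispersion term.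

A: For that change, going from B3LYP-D3(BJ)/def2-SVP to B3LYP/def2-SVP//B3LYP-D3(BJ)/def2-SVP, in electronic energy in the gas phase, moves the barrier, counted from the minimum at the reactant end of the path, by 0.1 kcal/mol, which counts as about the same.

B: Next level in the row?

A: There, going from B3LYP-D3(BJ)/def2-SVP to M06-2X/def2-TZVP//B3LYP-D3(BJ)/def2-SVP, in electronic energy in the gas phase, raises the barrier, counted from the minimum at the reactant end of the path, by 1.6 kcal/mol.

B: And the third?

A: For this one, going from B3LYP-D3(BJ)/def2-SVP to ωB97M-V/def2-TZVP//B3LYP-D3(BJ)/def2-SVP, in electronic energy in the gas phase, raises the barrier, counted from the minimum at the reactant end of the path, by 1.3 kcal/mol.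

B: Now the barriers themselves, in the same order.

A: In the calculation, on the geometries optimised at B3LYP-D3(BJ)/def2-SVP, the saddle point's and those of the minima on both sides, the barrier in electronic energy above the minimum at the reactant end of the path in the gas phase comes to 63.2 kcal/mol at B3LYP-D3(BJ)/def2-SVP, 63.2 kcal/mol at B3LYP/def2-SVP, 64.8 kcal/mol at M06-2X/def2-TZVP and 64.5 kcal/mol at ωB97M-V/def2-TZVP.

B: What of the energy between the two ends? Take the geometry's own level to begin with.

A: For the two minima one finds a reaction energy in electronic energy between the minima at the two ends of the path at B3LYP-D3(BJ)/def2-SVP in the gas phase that comes to 18.4 kcal/mol.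

B: With the dispersion term left out?

A: That single point yields a reaction energy in electronic energy between the minima at the two ends of the path at B3LYP/def2-SVP//B3LYP-D3(BJ)/def2-SVP in the gas phase that comes to 17.9 kcal/mol.

B: The remaining two?

A: The computed values are a reaction energy in electronic energy between the minima at the two ends of the path at M06-2X/def2-TZVP//B3LYP-D3(BJ)/def2-SVP in the gas phase that comes to 12.6 kcal/mol and a reaction energy in electronic energy between the minima at the two ends of the path at ωB97M-V/def2-TZVP//B3LYP-D3(BJ)/def2-SVP in the gas phase that comes to 14.3 kcal/mol.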